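`COC[N:3]=[N+:1]=[N-:9].C[C:6](C)=[CH:2][N+](=O)[O-]`

Two methyl groups sit on C6, a nitro group sits on C2, and a methoxymethyl group sits on N3 in the step as drawn: `COC[N:3]=[N+:1]=[N-:9].C[C:6](C)=[CH:2][N+](=O)[O-]>>COC[N:3]1[N:1]=[N:9][C@H:2]([N+](=O)[O-])[C:6]1(C)C`. The step drawn here, read from left to right, is a 1,3-dipolar cycloaddition of an azide to an alkene. One molecule on the left is the azide, a chain of three nitrogens running N3, N1, N9, with a positive formal charge on the central N1 and a negative formal charge on the terminal N9. The other molecule on the left is a nitroalkene, whose carbon-carbon double bond is C6-C2; C6 bears no hydrogen and C2 bears one. The right side holds a single molecule, built around a five-membered ring of three nitrogens and two carbons. The drawing pairs the ends of the azide with the alkene carbons in one specific way. Two bonds form: N3-C6 joins the substituted nitrogen to the carbon with the two methyl groups, and N9-C2 joins the terminal nitrogen to the carbon with the nitro group. C6-C2 drops to a single bond. The double bond between the substituted nitrogen and the central nitrogen is drawn single in the product. The formal charges on N1 and N9 are gone on the product side. C2 is a stereocentre in the product, drawn with a defined configuration. Both reaction energies are differences between the separate, relaxed molecules of the two sides, product side less reactant side; the geometries, the harmonic frequencies and the energies all come from one level, B3LYP-D3(BJ)/def2-SVP in the gas phase; in this class two molecules become one. For this step the calculation gives a reaction energy of -28.2 kcal/mol in electronic energy and of -24.1 kcal/mol with zero-point energy: its correction is +4.1 kcal/mol. Every vibration keeps some energy even at absolute zero, its zero-point energy; one molecule made from two has more vibrations than the two had together. Whatever the class, over 22,029 computed steps in which two molecules become one, the largest with 28 non-hydrogen atoms, the median of the corrections is +4.5 kcal/mol and four in five fall between +3.4 kcal/mol and +5.6 kcal/mol; without a class to go by, the estimate is the electronic reaction energy plus 4.5 kcal/mol, give or take 1.1 kcal/mol. That margin comes from the classes counted, most of them cycloadditions, and holds less often outside them. Among 636 counted steps of this class the median correction is +4.0 kcal/mol; +3.6 kcal/mol to +4.5 kcal/mol holds four in five; the step told here stands inside that range. The reaction energy with zero-point energy of a further step of this class is estimated by its electronic reaction energy plus 4.0 kcal/mol, the margin being 0.5 kcal/mol, that range's farthest reach from its median; the two margins come from how far the corrections scatter; the error of the level itself is in neither. Worked on this step, the rule by the count of molecules gives -23.7 kcal/mol; computed: -24.1 kcal/mol; 0.4 kcal/mol apart, inside the count's margin of 1.1 kcal/mol. Worked with the class's median, -28.2 kcal/mol plus 4.0 kcal/mol comes to -24.2 kcal/mol, 0.1 kcal/mol from the computed -24.1 kcal/mol, inside the class's margin of 0.5 kcal/mol; of the two the class's rule lands nearer.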